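The forecaster thought of the six-membered ring with its azo unit as soon as the structures came into view. The step runs `Cl[C:3]1=[CH:6][CH2:8][N:7]=[N:1][C@@H:2]1c1ccccc1>>Cl/[C:3]([CH:6]=[CH2:8])=[CH:2]/c1ccccc1.[N:7]#[N:1]`. As drawn, from left to right, this step is a retro-Diels-Alder loss of dinitrogen from a 3,6-dihydropyridazine to a diene.

Before any number, what can be read off the drawing alone? Going round the ring one passes C3, C6, C8, N7, N1 and C2. C3 carries the chlorine, C2 carries the phenyl group, and C8 is a methylene. C2-N1 and C8-N7 break, and the two nitrogens leave as dinitrogen. C6-C3 drops to a single bond. C8-C6 rises to a double bond, and so does C3-C2, while N1-N7 rises to a triple bond. The four carbons stay linked as a chain, which ends as a diene with the chlorine on C3 and the phenyl group on C2.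

What, then, has to be known? Three things: how long the two breaking bonds are at the top of the path, how far the change has gone there, and how high that top stands.

The forecaster reasoned that dinitrogen and a conjugated diene should lie strongly below the ring in energy. It concluded that this pull should place the transition state early, with both breaking bonds stretched but still unsevered. The forecaster reasoned that the phenyl group on C2 would spread out whatever develops at that carbon as C2-N1 loosens, and it expected C2-N1 to be the longer bond. The forecaster judged C8 a plain methylene, so it expected C8-N7 to be the shorter bond. The forecaster argued that dinitrogen loss from a cyclic azo compound should be easy, and it inferred a barrier from that ease and from the favourable product side.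

Now the calculation. What sort of path connects the two ends? The path runs in one stage.

Which lengths does the ring start from? The two bonds that break begin with C8-N7 at 1.49 Å at the reactant end of the path and C2-N1 at 1.53 Å. And at the transition state? The optimised structure has C8-N7 at 1.71 Å at the transition state, and the forecast of 2.00 Å for C8-N7 is 0.29 Å longer than the calculated value. For the other breaking bond the computed structure has C2-N1 at 1.98 Å, and the forecast of 2.15 Å for C2-N1 is 0.17 Å longer than the calculated value.

Lengths alone leave open how much bonding remains, and a sceptic wants that settled too. Charges are IAO charges and bond orders are Wiberg bond orders in the IAO basis, at B3LYP-D3(BJ)/def2-SVP. What has become of the bonds that gain order? The nitrogen pair shows an N1-N7 bond order of 2.35 at the transition state. Along the carbon chain stand a C8-C6 bond order of 1.21, a C3-C2 bond order of 1.25 and a C6-C3 bond order of 1.57.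

What do the nitrogens carry meanwhile? They start from -0.10 e on N1 at the reactant end of the path and -0.09 e on N7. The same atoms then carry -0.07 e on N1 at the transition state and -0.04 e on N7.

What remains of the two breaking bonds themselves? The bond order of C2-N1 at the transition state, 0.49, is smaller than that of C8-N7, 0.67. How much of the whole road is that? C8-N7 has made 31% of its change in bond order at the transition state, and C2-N1 has made 47% of its change in bond order. The two breaking bonds have made 39% of their change in bond order on average. Where on the path does this point lie? The blind forecast that the transition state would be early holds: this is an early transition state.

Only now do energies enter, and they need a convention. Energies are given in free energy (low modes after Grimme, 1 M) at ωB97M-V/def2-TZVP//B3LYP-D3(BJ)/def2-SVP in the gas phase, unless something else is named, and a barrier is counted from the minimum at the reactant end of the path. How much separates the two ends of the step? The calculation arrives at a reaction energy of -43.3 kcal/mol in free energy (low modes after Grimme, 1 M) between the minima at the two ends of the path at ωB97M-V/def2-TZVP//B3LYP-D3(BJ)/def2-SVP in the gas phase.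

Does the surrounding medium touch the height of the climb? The continuum treatments speak to that. Going from the gas phase to the SMD (solvation model based on density) continuum model of toluene at B3LYP-D3(BJ)/def2-SVP, in electronic energy, raises the barrier, counted from the reactant at its lowest located minimum, by 1.4 kcal/mol. Going from the gas phase to the SMD (solvation model based on density) continuum model of acetonitrile at B3LYP-D3(BJ)/def2-SVP, in electronic energy, raises the barrier, counted from the reactant at its lowest located minimum, by 2.7 kcal/mol.

The last question is the height of the climb itself, and how much that figure depends on the method chosen. With the saddle point and the minima on both sides kept as optimised at B3LYP-D3(BJ)/def2-SVP, the barrier in free energy (low modes after Grimme, 1 M) above the minimum at the reactant end of the path in the gas phase comes to 7.6 kcal/mol at B3LYP-D3(BJ)/def2-SVP, 6.5 kcal/mol at B3LYP-D3(BJ)/6-31G(d), 10.3 kcal/mol at PBE0-D3(BJ)/def2-TZVP, 12.3 kcal/mol at ωB97X-D/def2-TZVP and 12.0 kcal/mol at ωB97M-V/def2-TZVP. The blind forecast of 22.0 kcal/mol for the barrier in free energy (low modes after Grimme, 1 M) above the minimum at the reactant end of the path at ωB97M-V/def2-TZVP//B3LYP-D3(BJ)/def2-SVP in the gas phase lies 10.0 kcal/mol over the calculated value.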